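`C[O:5][C:1](=[CH2:9])[C:2](=[OH+])[C:6](C(F)(F)F)=[CH2:8]`

The bonds to make and to change run through C9, C8, C1, C2 and C6 in this step: `C[O:5][C:1](=[CH2:9])[C:2](=[OH+])[C:6](C(F)(F)F)=[CH2:8]>>C[O:5][C+:1]1[CH2:9][CH2:8][C:6](C(F)(F)F)=[C:2]1O`. The step drawn here, read from left to right, is a Nazarov cyclisation.

The reactant is an open-chain protonated ketone with no ring in it. Its central carbon, C2, carries the oxygen with its hydrogen, and the formal positive charge stands on that oxygen. C2 has two arms, and each arm is a carbon-carbon double bond ending in a methylene group. On one side, C1 is joined to C2 and bears a methoxy group through O5, and C9 is its methylene end. On the other side, C6 is joined to C2 and bears a trifluoromethyl group, and C8 is its methylene end. The carbon chain therefore runs C9, C1, C2, C6, C8: five carbons in a row, with a substituent on each of the three inner ones and two hydrogens on each end.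

One bond forms: C9-C8, which joins the two ends of that chain. No bond between two atoms is lost outright in the drawing. The other changes are changes of order: C9-C1 drops to a single bond, C6-C8 drops to a single bond, the bond from C2 to its oxygen drops to a single bond, and C2-C6 rises to a double bond. C9 and C8 carry two hydrogens each on both sides of the arrow.

What is new in the product is its five-membered carbon ring of C1, C9, C8, C6 and C2. The formal positive charge now stands on C1, which still bears the methoxy group, and the oxygen on C2 is a hydroxyl group.

Barriers from the reactant at its lowest located minimum, in electronic energy, in the gas phase, on geometries optimised at B3LYP-D3(BJ)/def2-SVP. Between M06-2X/def2-TZVP and ωB97M-V/def2-TZVP this step's barrier moves by -1.1 kcal/mol: from 18.0 kcal/mol to 16.9 kcal/mol. The class's own record, 130 steps computed alike: a median move of -0.7 kcal/mol, eight of ten from -1.4 kcal/mol to -0.2 kcal/mol: this step lies inside that span. In eight of ten or more of these steps the class's median, added to the barrier at M06-2X/def2-TZVP, gave the barrier at ωB97M-V/def2-TZVP to within 0.7 kcal/mol: on a next step of the class computed alike allow for that much. For this step the sum is 17.3 kcal/mol and the barrier at ωB97M-V/def2-TZVP 16.9 kcal/mol: 0.4 kcal/mol apart, within the allowance; without the median added the miss is 1.1 kcal/mol; this step is one of the 130 steps counted.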